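Study note, read straight from the drawing: `C[N:7]=[C:8]=Nc1cc(F)cc(F)c1.C[C:3](=[O:1])[OH:6]>>C[NH:7]/[C:8](=N/c1cc(F)cc(F)c1)[O:1][C:3](C)=[O:6]`.

The step drawn here, read from left to right, is an addition of a carboxylic acid to a carbodiimide over a ring of six, giving the O-acylisourea.

The left side holds two separate molecules. One is `C[N:7]=[C:8]=Nc1cc(F)cc(F)c1`, the carbodiimide, with C8 as its central carbon. Its end nitrogen N7 carries a methyl group. The nitrogen at the other end carries a phenyl ring with a fluorine at each meta position. The other molecule is `C[C:3](=[O:1])[OH:6]`, acetic acid, with a methyl group on its carboxyl carbon C3. In that carboxyl group O1 is the carbonyl oxygen, drawn double to C3, and O6 is the hydroxyl oxygen, which holds H6.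

The right side holds one molecule, `C[NH:7]/[C:8](=N/c1cc(F)cc(F)c1)[O:1][C:3](C)=[O:6]`, the O-acylisourea. Two bonds are new here: N7-H6 and C8-O1. One bond is gone: O6-H6. The oxygen that bonds to C8 is the carbonyl oxygen O1, and the hydrogen comes off the other oxygen, O6. In the drawing N7-C8 drops to a single bond, O1-C3 drops to a single bond, and C3-O6 rises to a double bond. C8 starts with two double bonds and ends with one, to the nitrogen that bears the aryl ring. O1 ends as a bridge between C8 and C3, and O6 ends as the carbonyl oxygen of the acetyl group.

In this class two molecules become one; each reaction energy is the difference between the separate, relaxed molecules of the two sides: what the product side has, less what the reactant side has; energies, geometries and harmonic frequencies alike come from B3LYP-D3(BJ)/def2-SVP, gas phase; each species counts as an ideal gas at 1 atm, 298.15 K. A correction of +14.9 kcal/mol leads from this step's reaction energy of -22.0 kcal/mol in electronic energy to -7.1 kcal/mol in free energy. By itself the entropy term is +12.9 kcal/mol: of two molecules' translation and rotation only one molecule's is left in the product; the rest of the correction, +2.0 kcal/mol, is zero-point energy and thermal enthalpy. Over all 22,021 computed steps in which two molecules become one, whatever their class, none larger than 28 non-hydrogen atoms, the corrections have their median at +18.1 kcal/mol; +16.1 kcal/mol to +19.7 kcal/mol holds four in five; so a step of no known class is estimated by its electronic reaction energy plus 18.1 kcal/mol, with 2.0 kcal/mol as the margin. That margin comes from the classes counted, most of them cycloadditions, and does not hold for every class: many steps that join two molecules add only about 15 kcal/mol. Among 49 counted steps of this class the median correction is +15.1 kcal/mol; +14.5 kcal/mol to +16.5 kcal/mol holds four in five; this step lies inside that range. The class's rule gives a further step's reaction energy in free energy as its electronic reaction energy plus 15.1 kcal/mol, give or take 1.4 kcal/mol, as far as that range reaches from the median; neither margin says how accurate a reaction energy is at this level: each measures the spread of the correction. Here the rule by the count of molecules yields -3.9 kcal/mol and the calculation -7.1 kcal/mol: a gap of 3.2 kcal/mol, outside that rule's margin of 2.0 kcal/mol. With the class's median instead, -22.0 kcal/mol plus 15.1 kcal/mol makes -6.9 kcal/mol, 0.2 kcal/mol away from the computed -7.1 kcal/mol, inside the class's margin of 1.4 kcal/mol; on this step the class's rule is the closer of the two.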